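The bonds at stake in `N#C[C:10]#[N+:7][N-:1][C:9]1=[C:2]([CH3:6])CCCC1>>N#C/[CH:10]=[N:7]/[N:1]=[C:9]1/CCCC[C:2]1=[CH2:6]` are H6-C10, which forms, and H6-C6, which breaks. As drawn, from left to right, this step is a [1,6] shift of hydrogen from a methyl group, cis to the dipole on the far carbon of the vinyl group, to the nitrile carbon of an N-vinyl nitrile imine, giving an azine. This shift is one of two rival steps of this nitrile imine, and this calculation does not show it to beat the other, ring closure to a 4H-pyrazole. The reactant is a neutral molecule with two formal charges, positive on N7 and negative on N1. Its chain runs from the cyano group through C10 to N7 by a triple bond, then on to N1, and N1 is bonded to C9 of a ring of six carbon atoms. C9 is double-bonded to its ring neighbour C2, and C2 carries the methyl group, made up of C6 and three hydrogens, H6 among them. The other four ring atoms are methylene groups. H6 passes from C6 to C10, and C6 is left as a terminal methylene carbon. In the product, C10 bears the former H6 and the cyano group and is double-bonded to N7, and both formal charges are gone. C6-C2 rises to a double bond outside the ring, C9-N1 rises to a double bond, and C2-C9 drops to a single bond. A barrier is counted from the reactant at its lowest located minimum; one level serves throughout, B3LYP-D3(BJ)/def2-SVP, and the energies are electronic; the geometries are those optimised in the gas phase, and a solvent model enters by single-point energies on them. This step's barrier stands at 28.3 kcal/mol in the gas phase and at 27.5 kcal/mol in a conductor-like polarizable continuum model of acetonitrile, and the shift is -0.8 kcal/mol. In the class as counted, 99 steps, the shift of the barrier has -0.7 kcal/mol as its median and -1.1 kcal/mol to -0.3 kcal/mol as the span of eight in ten; this step belongs to those counted and lies within that span. Turning to a further step of this class, the barrier in the conductor-like model of acetonitrile is estimated as the one in the gas phase less 0.7 kcal/mol; that estimate has a margin of 0.4 kcal/mol, the span's greatest distance from the median; the margin is on the shift alone, not on how true the continuum model is; the margin of this class is larger than half of its median shift (0.4 kcal/mol against 0.7 kcal/mol): in eight of ten counted steps the barrier shifts the same way, by -1.1 kcal/mol at one end and -0.3 kcal/mol at the other, so the class gives the direction and not the size. Taking this step as the case, 28.3 kcal/mol less 0.7 kcal/mol is 27.6 kcal/mol; the calculation in the conductor-like model of acetonitrile gives 27.5 kcal/mol, a distance of 0.1 kcal/mol, inside the margin; had nothing been taken off, 0.8 kcal/mol would lie between the two.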